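Which bonds change in the step `C[N+:8](=[CH2:5])[CH-:10]/[CH:6]=[C:7](/c1ccc(C#N)cc1)[CH3:3]>>C[N:8]([CH3:5])/[CH:10]=[CH:6]\[C:7](c1ccc(C#N)cc1)=[CH2:3]`, and how high is its barrier?

In the reactant `[CH2:5]=[N+:8](C)[CH-:10]/[CH:6]=[C:7](\[CH3:3])c1ccc(C#N)cc1`, C7 bears the methyl group C3, a para-cyanophenyl group and a double bond to C6. Three hydrogens sit on C3, and H3 is one of them. C5 is a methylene end with two hydrogens, doubly bonded to N8, which carries the positive formal charge and also a methyl group. N8 is further bonded to C10, a carbon with one hydrogen and the negative formal charge, and C10 is singly bonded to C6, which bears one hydrogen.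

As drawn, from left to right, this step is a [1,6] shift of hydrogen from a methyl group, cis to the dipole on the far carbon of the vinyl group, to the methylene end of a vinyl azomethine ylide, giving an N-methyl-1-aminodiene.

In these labels the dipole is C5, N8 and C10, the vinyl group is C6 and C7, and the methyl group that gives up H3 is C3. The chain joining C3 to C5 runs through C7, C6, C10 and N8, six atoms with both ends counted. The H3-C3 bond breaks and the H3-C5 bond forms. C3-C7 rises to a double bond, C7-C6 drops to a single bond, C6-C10 rises to a double bond and N8-C5 drops to a single bond. The product `[CH2:3]=[C:7](/[CH:6]=[CH:10]\[N:8](C)[CH3:5])c1ccc(C#N)cc1` has three hydrogens on C5, now a methyl group on N8, two hydrogens on C3, now a methylene end on C7, and no formal charge on N8 or C10.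

In the steps of this class one molecule passes through the saddle point; either barrier is a height above the reactant at its lowest located minimum; energies, harmonic frequencies and geometries are from B3LYP-D3(BJ)/def2-SVP, gas phase. Zero-point energy is what a molecule's vibrations keep at absolute zero; a barrier takes in its change from starting point to saddle point. This step's barrier is 6.9 kcal/mol in electronic energy and 4.9 kcal/mol with zero-point energy: a correction of -2.0 kcal/mol. Four in five corrections among 127 counted steps of this class fall between -2.1 kcal/mol and -1.2 kcal/mol; the median is -1.6 kcal/mol; the step told here lies inside that range. A margin of 0.5 kcal/mol around the electronic barrier less 1.6 kcal/mol took in at least four in five of these steps: keep it for a further step. Applied here the rule yields 5.3 kcal/mol, the calculation 4.9 kcal/mol; that leaves 0.4 kcal/mol, which is inside the margin.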